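Which bonds have to be broken and made in `COC[C:6]1=[C:9](C)[O:1][C:5](=[O:7])[C:2]1=[O:8]>>COC[C:6]([C:9](C)=[O:1])=[C:2]=[O:8].[C-:5]#[O+:7]`, and what does its barrier come to?

The step drawn here, read from left to right, is a loss of carbon monoxide from a furan-2,3-dione to an alpha-oxoketene.

Two bonds have to break, O1-C5 and C5-C2, and no new link between two atoms is made. The reactant is a five-membered ring of O1, C5, C2, C6 and C9. O1 joins C9 to C5, C5 carries O7 as a carbonyl oxygen, C2 carries O8 in the same way, and a double bond joins C6 to C9. Outside the ring, C6 bears a methoxymethyl group and C9 bears a methyl group. C5 stands between O1 and C2, and both of its ring bonds are lost. C5 departs with O7 as the diatomic product, in which C5-O7 rises to a triple bond. The other product is an open chain. In it, O1-C9 rises to a double bond, C6-C9 drops to a single bond, and C2-C6 rises to a double bond. C9 is now a ketone carbon bearing its methyl group. C6 bears the methoxymethyl group, C9 and the double bond to C2. C2 is the ketene carbon, bonded to C6 and O8 by two double bonds.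

The two barriers are taken from the reactant at its lowest located minimum; one level serves throughout, B3LYP-D3(BJ)/def2-SVP in the gas phase, for geometries and harmonic frequencies too; in this class one molecule passes through the saddle point. A barrier with zero-point energy is the electronic barrier plus the change in the energy that vibrations retain at absolute zero. For this step the calculation gives 29.4 kcal/mol in electronic energy and 26.7 kcal/mol with zero-point energy: its correction is -2.7 kcal/mol. Counted over 337 of the class's steps, the correction has a median of -2.8 kcal/mol; the middle four fifths reach from -3.0 kcal/mol to -2.6 kcal/mol; the step told here lies inside that range. Taking 2.8 kcal/mol off the electronic barrier of each of these steps gave the one with zero-point energy to within 0.2 kcal/mol in at least four cases in five: the margin to keep. Checked on this step itself: 26.6 kcal/mol from the rule, 26.7 kcal/mol from the calculation, a distance of 0.1 kcal/mol, inside the margin.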